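The groups next to the metal come first: `COc1ccc(-c2nc3c[c:3]([I:2])ccc3n2C2CCCC2)cc1.[Cu:4]<-1(<-[n]2c(cc(cc2)C(C)(C)C)-c2cc(C(C)(C)C)cc[n]12)[N:1]1CCCC1=O>>[Cu:4]<-1([N:1]2CCCC2=O)([I:2])([c:3]2ccc3n(c(nc3c2)-c2ccc(OC)cc2)C2CCCC2)<-[n]2c(cc(C(C)(C)C)cc2)-c2[n]1ccc(C(C)(C)C)c2`. At the start Cu4 carries di-tert-butylbipyridine and a deprotonated pyrrolidinone. Each pyridine ring of the bipyridine carries a tert-butyl group, the rings are joined by a carbon-carbon bond beside their nitrogens, and both ring nitrogens lend electrons to Cu4. N1 is the nitrogen of the lactam ring, bonded to Cu4 and to the carbonyl carbon. The other partner is a benzimidazole with a cyclopentyl ring on one nitrogen, a para-methoxyphenyl ring on the carbon between the nitrogens, and iodine I2 on C3 of the benzene ring. The drawing shows an oxidative addition of an aryl halide to a neutral copper complex. Now for the atoms that move. By the drawing, Cu4-C3 and Cu4-I2 form while C3-I2 breaks. The finish of the drawing has Cu4 carrying the bipyridine, the lactam nitrogen N1, the aryl carbon C3 and the iodine I2 together, while the cyclopentyl, methoxy and tert-butyl groups stay as they were. OrbMol v2 (a neural network potential) yielded structures and energies.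

The drawing leaves some questions open. Do the partners begin as separate molecules or as one unit? The two molecules make up one complex at the start. Is the iodide already on the metal at that stage? At the start the aryl halide lies beside the complex and is not bound to Cu4, so the barrier holds its whole approach. Which spin state applies along the way? The complex was taken as a singlet throughout.

Take the shape in order, beginning with the bond to iodine on the aryl ring. C3-I2 is 2.09 Å at the outset, 2.46 Å at the top and 3.04 Å at the finish. Then look at the metal and its new partners. Cu4-C3 runs from 2.02 Å at the top to 1.91 Å at the finish. At the top Cu4-I2 is 2.51 Å, at the finish 2.49 Å. The lactam nitrogen stays on the metal the whole way, and the angles around Cu4 complete the picture. The angle N1-Cu4-C3 is 94° at the top and 85° at the finish. Cu4-N1 is 1.98 Å at the top and 1.90 Å at the finish.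

Before the energies, a word on the method. OrbMol v2 approximates ωB97M-V/def2-TZVPD; a small network trained at this level on like steps corrected its electronic energies. One last angle belongs to the triangle of copper, carbon and iodine. The angle C3-Cu4-I2 is 65° at the top and 86° at the finish. Gas-phase electronic energy is meant, counted from the first minimum. Reaching the top takes a barrier of 34.4 kcal/mol. One conformer and arrangement of the partners was followed, and a lower one may exist. The step ends 31.0 kcal/mol above its start. The other steps of the cycle were not calculated.

Copper holds one nitrogen of the chelating ligand only loosely at the end of this step.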